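On seeing the structures, the forecaster thought of a hydrogen molecule adding straight across a carbonyl group. The drawn change is simple to read. In `NC(N)=C(N)[C:9](N)=[O:6].[H][H]>>NC(N)=C(N)[CH:9](N)[OH:6]` the Ha-Hb bond breaks, the C9-Hb bond forms, the O6-Ha bond forms, and C9-O6 drops to a single bond. C9 also carries an amino group and a vinyl carbon, and the vinyl unit carries three amino groups of its own.

The forecaster reasoned that a four-centre addition of this kind should be costly, since the bond in the hydrogen molecule was thought to be very strong and nonpolar. It reasoned that the carbonyl would ask for a lopsided delivery, with Hb expected to go to carbon like a hydride and Ha expected to go to oxygen like a proton. The forecaster argued that all the amino groups would push electron density toward the carbonyl (mistakenly for the one on the vinyl carbon next to C9, which is cross-conjugated and cannot donate into the carbonyl), so that C9 should take up Hb with reluctance. The oxygen was expected to be somewhat readier for Ha. On balance the forecaster concluded that the barrier should sit above what it thought normal for this kind of step.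

For the geometry, the forecaster pictured a hydrogen molecule that would have to be stretched a good deal before the new bonds could count for much. It reasoned that oxygen would be the easier target, so that the O6-Ha contact should be only moderately extended at the top of the hill. The forecaster judged that the step would cost much delocalisation in the amide part, so the transition state was expected to be late.

Now to what the calculation has to say, starting with names: partner A is `[H][H]`, which bears Ha and Hb, and partner B is `N[C:9](=[O:6])C(N)=C(N)N`, which bears O6 and C9. At the saddle point the reacting atoms form a ring of four atoms. The hydrogen molecule starts with an Ha-Hb distance of 0.76 Å at the reactant end of the path, and the optimised saddle point has an Ha-Hb distance of 1.39 Å at the transition state. On that stretch, the forecast of 1.05 Å for Ha-Hb came out 0.34 Å too short. The contact to oxygen comes next in the ring, and here the computed structure shows an O6-Ha distance of 1.05 Å, set against an O6-Ha distance of 0.97 Å at the product end of the path. The blind forecast of 1.30 Å for O6-Ha at the transition state came out 0.25 Å too long. The remaining side of the ring is the contact to carbon, where the calculation finds a C9-Hb distance of 1.99 Å, against a C9-Hb distance of 1.11 Å at the product end of the path.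

Lengths are one way of looking at the ring, and bond orders are another. A word on terms: by bond order is meant the Wiberg bond order in the IAO basis, by charge the IAO charge, at B3LYP-D3(BJ)/def2-SVP. Bond by bond, Ha-Hb stands at 77% of its change in bond order at the transition state, and O6-Ha stands at 68% of its change in bond order. For the bond to carbon, C9-Hb stands at 24% of its change in bond order. As an overall figure, the three forming and breaking bonds have made 56% of their change in bond order on average. Regarding the place of the saddle point along the way, the blind forecast that the transition state would be late does not hold: the saddle point is central.

The charges on the two hydrogen atoms can be followed as well. Hb carries a charge of -0.03 e on Hb at the reactant end of the path and then a charge of -0.52 e on Hb at the transition state. Ha carries a charge of 0.02 e on Ha at the reactant end of the path and then a charge of 0.30 e on Ha at the transition state.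

What is left is the height of the hill. For the convention, energies are given in electronic energy at ωB97M-V/def2-TZVP//B3LYP-D3(BJ)/def2-SVP in the gas phase, unless something else is named, and a barrier is counted from the complex of the two partners. A split of the cost between the two molecules is available from the separated molecules: the 57.4 kcal/mol of electronic energy to distort partner A, the 15.7 kcal/mol of electronic energy to distort partner B and the electronic interaction energy of -10.9 kcal/mol between them add up to the barrier of 62.2 kcal/mol in electronic energy above the separated molecules at B3LYP-D3(BJ)/def2-SVP in the gas phase. From the complex, the computed path has a barrier in electronic energy above the complex of the two partners at ωB97M-V/def2-TZVP//B3LYP-D3(BJ)/def2-SVP in the gas phase that comes to 66.5 kcal/mol. As to the height, the blind forecast of 78.0 kcal/mol for the barrier in electronic energy above the complex of the two partners at ωB97M-V/def2-TZVP//B3LYP-D3(BJ)/def2-SVP in the gas phase came out 11.5 kcal/mol too high.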